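In `CC(C)(OC(F)(F)F)[C:7]#[CH:1].C[BH:8]C>>CC(C)(OC(F)(F)F)[C:7](=[CH2:1])[B:8](C)C` two bonds have to form, C7-B8 and C1-H8, and one has to break, B8-H8. The step drawn here, read from left to right, is a hydroboration of an alkyne by a free monomeric borane, boron and hydrogen adding to one side over four centres. The alkyne `[CH:1]#[C:7]C(C)(C)OC(F)(F)F` ends in the carbon C1, which carries a hydrogen of its own and is joined by a triple bond to C7. C7 bears a saturated carbon with two methyl groups and an oxygen, and that oxygen carries the trifluoromethyl group. The borane `C[BH:8]C` has three substituents on B8: two methyl groups and H8. In the structure `[CH2:1]=[C:7]([B:8](C)C)C(C)(C)OC(F)(F)F`, B8 stands on C7, the carbon that bears the substituent, the former H8 stands on the terminal carbon C1, and C7-C1 is drawn as a double bond. B8 again has three substituents, with C7 in the place of H8. The atoms that take part are therefore C7, C1, H8 and B8. The methyl groups, the oxygen and the trifluoromethyl group keep all their bonds as drawn. The drawing gives neither the height of a transition state nor its place on the path; both are open.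

The path is followed from the reactant end towards the product end, and its energies and bond orders need a convention. The setting, unless another is named: electronic energy, B3LYP-D3(BJ)/def2-SVP, the gas phase, with a barrier measured from the complex of the two partners. The bond orders are of Wiberg's kind, in the IAO basis. Along the path the bonds to look at are C7-B8 and C1-H8, with B8-H8 beside them. 24% into the stretch of the path in which the bonds change, the electronic energy at B3LYP-D3(BJ)/def2-SVP in the gas phase stands at 5.8 kcal/mol above the complex of the two partners; C7-B8 is 2.15 Å long (bond order 0.28), C1-H8 is 2.15 Å long (0.03), B8-H8 is 1.22 Å long (0.89). Where does the transition state lie on this path? The transition state comes at 34% of the stretch of the path in which the bonds change. How high does it stand? The calculation gives a 6.2 kcal/mol barrier at B3LYP-D3(BJ)/def2-SVP in the gas phase, in electronic energy, above the complex of the two partners, beside a 6.7 kcal/mol barrier at ωB97M-V/def2-TZVP//B3LYP-D3(BJ)/def2-SVP in the gas phase, in electronic energy, above the complex of the two partners. How far have the forming and breaking bonds come at that point? At the transition state the three forming and breaking bonds stand, on average, at 18% of their change in bond order; under 40% counts as early and over 60% as late, so it is early; the per cent of the stretch measures something else, the place on the way. The path runs in one stage. The atom to look at next is H8, held in the two bonds B8-H8 and C1-H8. 51% into the stretch of the path in which the bonds change, the electronic energy at B3LYP-D3(BJ)/def2-SVP in the gas phase stands at 3.7 kcal/mol above the complex of the two partners; C7-B8 is 1.77 Å long (bond order 0.60), C1-H8 is 1.68 Å long (0.22), B8-H8 is 1.27 Å long (0.66). The point at 51% of that stretch is not the path's end: its energy stands 52.7 kcal/mol above the minimum at the product end of the path. The step has a reaction energy of -49.0 kcal/mol at B3LYP-D3(BJ)/def2-SVP in the gas phase, in electronic energy, between the minima at the two ends of the path.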